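Let us start with what is on the board. On the left stands `c1ccc([C:6]#[N+:3][S-:9])cc1`: a phenyl ring sits on C6, N3 next to it carries the positive formal charge, and S9 at the end of the chain carries the negative one. Beside it stands `C/[CH:5]=[CH:4]\c1ccoc1`: a methyl group sits on C5, a furan ring sits on C4, and C4-C5 is the double bond between them. On the right stands `C[C@H:5]1[S:9][N:3]=[C:6](c2ccccc2)[C@H:4]1c1ccoc1`, a five-membered ring with sulfur and nitrogen side by side. Two bonds form: C6-C4 joins the carbon with the phenyl ring to the carbon with the furan ring, and S9-C5 joins sulfur to the carbon with the methyl group. C4-C5 drops to a single bond, and C6-N3 drops from a triple to a double bond.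

As drawn, from left to right, this step is a 1,3-dipolar cycloaddition of a nitrile sulfide to an alkene.

We have one set of structures to work with. The saddle point and the minima on both sides were optimised at B3LYP-D3(BJ)/def2-SVP in the gas phase, and every other level we bring in is a single point on those geometries. What height does the climb from the two separated molecules come to at each level? How far does that height differ from one level to the next? And what part does the dispersion term play? Unless something else is named, an energy here is an electronic energy at B3LYP-D3(BJ)/def2-SVP in the gas phase and a barrier is counted from the separated molecules. Let us take the differences ahead of the heights.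

We begin with the dispersion term, the part of the name that separates B3LYP/def2-SVP from the level of our geometries. In the calculation, at B3LYP-D3(BJ)/def2-SVP, in electronic energy, the D3(BJ) dispersion term lowers the barrier, counted from the separated molecules, by 13.7 kcal/mol. Now we keep the name of the functional and change the basis set. On those same structures, going from B3LYP-D3(BJ)/def2-SVP to B3LYP-D3(BJ)/6-31G(d)//B3LYP-D3(BJ)/def2-SVP, in electronic energy in the gas phase, moves the barrier, counted from the separated molecules, by 0.2 kcal/mol: the two values count as about the same. Then functional and basis set change in one move. Here, going from B3LYP-D3(BJ)/def2-SVP to PBE0-D3(BJ)/def2-TZVP//B3LYP-D3(BJ)/def2-SVP, in electronic energy in the gas phase, raises the barrier, counted from the separated molecules, by 1.3 kcal/mol.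

For the barriers themselves, level after level on the same structures (the saddle point and the minima on both sides, from B3LYP-D3(BJ)/def2-SVP), the barrier in electronic energy above the separated molecules in the gas phase reads 6.3 kcal/mol at B3LYP-D3(BJ)/def2-SVP, 20.0 kcal/mol at B3LYP/def2-SVP, 6.5 kcal/mol at B3LYP-D3(BJ)/6-31G(d) and 7.6 kcal/mol at PBE0-D3(BJ)/def2-TZVP.

What of the far end of the path, the five-membered ring against the two starting molecules? We take the levels in the same order. The calculation opens with a -41.9 kcal/mol reaction energy in electronic energy between the separate, relaxed molecules of the two sides at B3LYP-D3(BJ)/def2-SVP in the gas phase. Next in the row stands a -30.0 kcal/mol reaction energy in electronic energy between the separate, relaxed molecules of the two sides at B3LYP/def2-SVP//B3LYP-D3(BJ)/def2-SVP in the gas phase. Then comes a -42.7 kcal/mol reaction energy in electronic energy between the separate, relaxed molecules of the two sides at B3LYP-D3(BJ)/6-31G(d)//B3LYP-D3(BJ)/def2-SVP in the gas phase. The row closes with a -48.9 kcal/mol reaction energy in electronic energy between the separate, relaxed molecules of the two sides at PBE0-D3(BJ)/def2-TZVP//B3LYP-D3(BJ)/def2-SVP in the gas phase.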